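`CC(=O)[C@@H:8]([C:4]#[C:2]C)[O:6][S:1]C`

C8 carries an acetyl group and a hydrogen, and it is bonded to both the alkyne carbon C4 and O6. O6 is joined to S1, which bears a methyl group, and a second methyl group sits on the far alkyne carbon C2. Here is the step as drawn: `CC(=O)[C@@H:8]([C:4]#[C:2]C)[O:6][S:1]C>>CC(=O)[CH:8]=[C:4]=[C:2](C)[S@@:1](C)=[O:6]`.

As drawn, from left to right, this step is a [2,3]-sigmatropic rearrangement of a propargylic sulfenate to an allenyl sulfoxide.

The new bond C2-S1 forms and C8-O6 breaks, while C2-C4 drops from a triple to a double bond, C4-C8 rises to a double bond and O6-S1 rises to a double bond. At the transition state the reacting atoms form a ring of five atoms, and the arrangement of the acetyl carbonyl group relative to the developing C4-C8 double bond here is the s-cis one.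

From the structures alone, the forecaster reasoned that a weak oxygen-sulfur single bond would give way to a strong sulfur-oxygen double bond. The forecaster argued that a fragile carbon-oxygen bond would be traded for a carbon-sulfur bond. The acetyl group should conjugate with the new double bond in the product, and the cost of making an allene should temper the gain. The forecaster concluded that the reaction would be distinctly downhill. The forecaster thought that such shifts would run readily near room temperature. It expected the s-cis arrangement to bring the acetyl oxygen near the sulfur methyl group at some cost, and it expected the carbonyl to stay in conjugation with the developing double bond.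

How high is the climb, then? Unless something else is named, an energy here is an electronic energy at ωB97M-V/def2-TZVP on geometries from B3LYP-D3(BJ)/def2-SVP in the gas phase and a barrier is counted from the reactant at its lowest located minimum. The calculation finds a barrier of 22.4 kcal/mol at ωB97M-V/def2-TZVP//B3LYP-D3(BJ)/def2-SVP in the gas phase, in electronic energy, above the reactant at its lowest located minimum. The blind forecast of 19.0 kcal/mol for the barrier in electronic energy above the reactant at its lowest located minimum at ωB97M-V/def2-TZVP//B3LYP-D3(BJ)/def2-SVP in the gas phase came out 3.4 kcal/mol too low.

The next kind of energy brings a barrier of 21.3 kcal/mol at ωB97M-V/def2-TZVP//B3LYP-D3(BJ)/def2-SVP in the gas phase, in electronic energy with zero-point energy, above the reactant at its lowest located minimum. The enthalpy of activation is the heat content of the saddle point minus that of the reactant, with zero-point energy and thermal motion counted in. Next stands a barrier of 20.8 kcal/mol at ωB97M-V/def2-TZVP//B3LYP-D3(BJ)/def2-SVP in the gas phase, in enthalpy, above the reactant at its lowest located minimum. Free energy enters with a barrier of 23.2 kcal/mol at ωB97M-V/def2-TZVP//B3LYP-D3(BJ)/def2-SVP in the gas phase, in free energy (harmonic, 1 atm), above the reactant at its lowest located minimum. A change in the treatment of low modes leads to a barrier of 22.1 kcal/mol at ωB97M-V/def2-TZVP//B3LYP-D3(BJ)/def2-SVP in the gas phase, in free energy (low modes after Grimme, 1 atm), above the reactant at its lowest located minimum. The standard state comes last, with a barrier of 23.2 kcal/mol at ωB97M-V/def2-TZVP//B3LYP-D3(BJ)/def2-SVP in the gas phase, in free energy (harmonic, 1 M), above the reactant at its lowest located minimum, and beside it a barrier of 22.1 kcal/mol at ωB97M-V/def2-TZVP//B3LYP-D3(BJ)/def2-SVP in the gas phase, in free energy (low modes after Grimme, 1 M), above the reactant at its lowest located minimum.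

The step ends with a -4.9 kcal/mol reaction energy at ωB97M-V/def2-TZVP//B3LYP-D3(BJ)/def2-SVP in the gas phase, in electronic energy, between the reactant and the product, each at its lowest located minimum. The blind forecast of -16.0 kcal/mol for the reaction energy in electronic energy between the reactant and the product, each at its lowest located minimum at ωB97M-V/def2-TZVP//B3LYP-D3(BJ)/def2-SVP in the gas phase came out 11.1 kcal/mol too low. The path itself shows a -6.2 kcal/mol reaction energy at ωB97M-V/def2-TZVP//B3LYP-D3(BJ)/def2-SVP in the gas phase, in electronic energy, between the minima at the two ends of the path. Its two ends also show a 2.0 kcal/mol reaction energy at B3LYP-D3(BJ)/def2-SVP in the gas phase, in electronic energy, between the minima at the two ends of the path.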